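`[cH:3]1[c:10](-[c:1]2[cH:6]cc(F)c[c:2]2[F:8])[c:9]([CH3:5])cc(c1)S(Nc1cccc(c1)CO)(=O)=O`

A: A benzene ring with a methyl group and a benzene ring with fluorines at C2 and para to C1 are joined by the single bond C10-C1. On the methylated ring, a sulfonyl group para to C10 leads through nitrogen to another benzene ring, which carries a hydroxymethyl arm. `[cH:3]1[c:10](-[c:1]2[cH:6]cc(F)c[c:2]2[F:8])[c:9]([CH3:5])cc(c1)S(Nc1cccc(c1)CO)(=O)=O`

B: No bond forms or breaks: this is a biaryl-type turn through the plane.

A: Which atoms flank the moving bond?

B: Around C10-C1, C3 bears a hydrogen, C9 bears a methyl group, C6 bears a hydrogen and C2 bears a fluorine.

A: Where do the numbers come from?

B: OrbMol v2 (a neural network potential) yielded the energies and structures.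

A: The forecaster took this for a biaryl of modest bulk with no locked axis. The methyl group could not sit near the plane of the other ring, the forecaster reasoned, and the fluorine added a smaller push, which left the rings well twisted at the start. Conjugation across C10-C1 looked weak, though the sulfonyl group and the electron-poor fluorinated ring seemed to favour it slightly. On the way through the flat form, the methyl against hydrogen contact appeared to be the main cost, forcing the central bond to stretch, the outer angles to splay and the rings to bend. The fluorine against hydrogen contact seemed cheaper, as fluorine is small and the contact looked faintly attractive. Regained conjugation looked set to return a little of the cost. Adding these up gave the forecaster one figure for the barrier, with the remote sulfonamide and hydroxymethyl arm counting for little.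

B: What was the source fitted to?

A: The potential was trained to match ωB97M-V in def2-TZVPD.

B: How do the rings move?

A: The twist of one ring against the other goes from about 65° before the turn to 1° at the transition state and to about 60° after the turn. For the twist at the start the forecast came to 57°, about 8° too narrow.

B: What meets what along the way?

A: At the saddle point C9 faces C6 and C3 faces C2. The dihedral angle C9-C10-C1-C2 is 179° in the transition structure. At the saddle point, where C9 meets C6, H5···H6 is down to 1.92 Å. Where C3 passes C2, the nearest approach is H3···F8 at 1.92 Å.

B: What does the frame do?

A: C10-C1 comes to 1.51 Å at the transition state, against 1.49 Å before the turn and 1.49 Å after the turn. The angle C9-C10-C1 reads 125° at the transition state, against 121° before the turn and 121° after the turn.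

B: And the energies?

A: Numbers mean gas-phase electronic energy, counted from the starting form. The end minus the start comes to 0.6 kcal/mol, and the two count as level. The path crosses a barrier of 11.4 kcal/mol. The path started from one initial conformer. For the barrier the forecast stood at 6.5 kcal/mol, 4.9 kcal/mol too low. Only this passage was computed, not the one that brings C9 past C2.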